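`C[C@:3]1(CC#N)[CH2:1][CH:7]=[N:8]1`

A: The drawn ring of the reactant has four atoms. C3 carries a methyl group and a cyanomethyl group, and it is bonded to the methylene carbon C1 and to N8. C7 carries one hydrogen, sits next to C1 and is double-bonded to N8.

B: And what does the step do to that ring?

A: The reaction as drawn is `C[C@:3]1(CC#N)[CH2:1][CH:7]=[N:8]1>>C/[C:3](CC#N)=[N:8]/[CH:7]=[CH2:1]`. C1-C3 breaks, C7-N8 drops to a single bond, C1-C7 rises to a double bond and N8-C3 rises to a double bond. On the right, N8 links C3 and C7 in an open chain, C1 ends as a terminal methylene, and C3 keeps its methyl and cyanomethyl groups.

B: Then name the step.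

A: The step drawn here, read from left to right, is a four-electron ring opening of a 1-azetine.

B: Several things stay open. How high is the saddle point? From which starting point is that height counted? How does the number move from one level to another? And where does the step end?

A: We need a convention for the energies. The level is ωB97M-V/def2-TZVP//B3LYP-D3(BJ)/def2-SVP in the gas phase, the energies are given in electronic energy and a barrier is counted from the reactant at its lowest located minimum, unless something else is named. The calculation gives a 39.4 kcal/mol barrier in electronic energy above the reactant at its lowest located minimum at ωB97M-V/def2-TZVP//B3LYP-D3(BJ)/def2-SVP in the gas phase.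

B: The path also has a minimum at its reactant end. What does counting from there give?

A: From that starting point, the saddle point has a 39.4 kcal/mol barrier in electronic energy above the minimum at the reactant end of the path at ωB97M-V/def2-TZVP//B3LYP-D3(BJ)/def2-SVP in the gas phase.

B: Now keep the structures and change the level. What comes out?

A: One set of structures, the saddle point and the minima on both sides as optimised at B3LYP-D3(BJ)/def2-SVP, gives a barrier in electronic energy above the reactant at its lowest located minimum in the gas phase of 35.7 kcal/mol at B3LYP-D3(BJ)/def2-SVP, 39.6 kcal/mol at M06-2X/6-311+G(d,p), 37.8 kcal/mol at PBE0-D3(BJ)/def2-TZVP, 41.4 kcal/mol at ωB97X-D/def2-SVP and 39.4 kcal/mol at ωB97M-V/def2-TZVP.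

B: Take the shifts one at a time, each against the level of the geometries.

A: One comparison runs as follows: going from B3LYP-D3(BJ)/def2-SVP to M06-2X/6-311+G(d,p)//B3LYP-D3(BJ)/def2-SVP, in electronic energy in the gas phase, raises the barrier, counted from the reactant at its lowest located minimum, by 3.9 kcal/mol. For a second one, going from B3LYP-D3(BJ)/def2-SVP to PBE0-D3(BJ)/def2-TZVP//B3LYP-D3(BJ)/def2-SVP, in electronic energy in the gas phase, raises the barrier, counted from the reactant at its lowest located minimum, by 2.1 kcal/mol. In the third, going from B3LYP-D3(BJ)/def2-SVP to ωB97X-D/def2-SVP//B3LYP-D3(BJ)/def2-SVP, in electronic energy in the gas phase, raises the barrier, counted from the reactant at its lowest located minimum, by 5.7 kcal/mol.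

B: And where does the step lead?

A: The step has a reaction energy of -1.8 kcal/mol in electronic energy between the minima at the two ends of the path at ωB97M-V/def2-TZVP//B3LYP-D3(BJ)/def2-SVP in the gas phase. The path also carries a reaction energy of -7.0 kcal/mol in electronic energy between the minima at the two ends of the path at B3LYP-D3(BJ)/def2-SVP in the gas phase.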